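Start with the drawing, and read off for yourself which groups sit on the atoms that react: `CC(C)O[C:6]1=[C:2](C(F)(F)F)[O:1][C:7](=[O:9])[C:4]1=[O:8]>>CC(C)O[C:6]([C:2](C(F)(F)F)=[O:1])=[C:4]=[O:8].[C-:7]#[O+:9]`. The step drawn here, read from left to right, is a loss of carbon monoxide from a furan-2,3-dione to an alpha-oxoketene.

What do you find in the reactant? It has a five-membered ring of O1, C2, C6, C4 and C7. C6 carries an isopropoxy group, bonded through its oxygen, and C2 carries a trifluoromethyl group, with a double bond between these two carbons. Neither of them bears a hydrogen. O1 is the ring oxygen, bonded to C2 on one side and to C7 on the other. C7 and C4 are neighbouring carbonyl carbons, C7 with O9 and C4 with O8.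

Which bonds break? Two do, O1-C7 and C7-C4, and both are at C7. That leaves C7 with O9 alone, and the pair is drawn as carbon monoxide, with a formal negative charge on C7 and a formal positive charge on O9. C7-O9 rises to a triple bond.

What becomes of the other four ring atoms? They make up an open chain. O1-C2 rises to a double bond, and C2 is now a ketone carbon holding the trifluoromethyl group. C6-C2 drops to a single bond. C4-C6 rises to a double bond, and C4 is now doubly bonded to both C6 and O8.

As its zero a barrier has the reactant at its lowest located minimum; the geometries are those optimised in the gas phase, and a solvent model enters by single-point energies on them; one level serves throughout, B3LYP-D3(BJ)/def2-SVP, and the energies are electronic. The barrier of this step is 31.8 kcal/mol in a conductor-like polarizable continuum model of acetonitrile, 33.3 kcal/mol in the SMD (solvation model based on density) continuum model of acetonitrile, and the shift is +1.5 kcal/mol. In the class as counted, 368 steps, the shift of the barrier has +1.2 kcal/mol as its median and +0.9 kcal/mol to +1.5 kcal/mol as the span of eight in ten; this step is one of the counted; it lies at the upper edge of that span. Turning to a further step of this class, to get the barrier in the SMD model of acetonitrile, add 1.2 kcal/mol to the one in the conductor-like model of acetonitrile, plus or minus 0.3 kcal/mol, the span's greatest distance from the median; the margin tells how well the one model's barrier can stand in for the other's, nothing on either model's accuracy. For the step at hand, 31.8 kcal/mol plus 1.2 kcal/mol gives 33.0 kcal/mol, and the calculation in the SMD model of acetonitrile has 33.3 kcal/mol; the two lie 0.3 kcal/mol apart, inside the margin; with nothing added the gap would be 1.5 kcal/mol.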